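Notes on one step, as drawn: `c1ccccc1-c1c(-c2ccccc2)nn[c:4](c1-c1ccccc1)[O-:5].C=C[CH2:2][Br:9]>>c1c(-c2c([c:4]([O:5][CH2:2]C=C)nnc2-c2ccccc2)-c2ccccc2)cccc1.[Br-:9]`.

The forecaster thought O5 would be a weak nucleophile for an anion. It reasoned that the ring nitrogens and the aryl groups would spread the negative charge into the electron-poor diazine ring. So the oxygen should behave like a stabilized phenoxide. That should raise the barrier relative to a hard alkoxide. The forecaster expected the vinyl group to help, with its pi system overlapping the breaking and forming bonds at C2. That overlap should lower the barrier relative to a simple alkyl bromide. The forecaster judged these effects to balance at a single figure for the barrier. The forecaster reasoned that the step should be moderately exothermic, since bromide should be a good leaving group and a strong carbon-oxygen bond should form. It concluded that the transition state should be fairly central to slightly early. The forecaster inferred one length for the stretched C2-Br9 and one for O5-C2 from this.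

Back to what the drawing itself gives. The substrate is a six-membered ring with two adjacent nitrogens. C4 carries O5 with its formal negative charge, and phenyl groups stand on the three other ring carbons. The allyl bromide has C2 bonded to Br9 and to a vinyl group. Between the two sides, O5-C2 forms and C2-Br9 breaks, giving bromide. In the product, O5 stands between C4 and C2.

The step is a displacement of halide from an alkyl halide by an aryloxide.

Behind the energies and coordinates stands a neural network potential, OrbMol v2. Numbers mean gas-phase electronic energy, measured from the complex of the two partners, where nothing else is named.

How high is the step? The computation finds a barrier of 14.1 kcal/mol. The blind guess of 14.0 kcal/mol for the barrier lay 0.1 kcal/mol too low. The path began from a single starting conformer.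

Next, the bonds. Wiberg bond orders and charges are those of GFN2-xTB. For the bonds at O5 and C2, the computed structure has O5-C2 with a bond order of 0.28 in the transition structure, C2-Br9 with a bond order of 0.48 and O5-C4 with a bond order of 1.39.

And the charge on each partner? The substrate has given up charge at the transition state, and the allyl bromide has taken up charge at the saddle point.

Now C2-Br9, the bond that breaks. The optimised structures have C2-Br9 of length 1.98 Å at the start of the path and C2-Br9 at 2.48 Å at the saddle point. The forecast of 2.40 Å for C2-Br9 ended up 0.08 Å too short.

The bond that forms is O5-C2. The calculation places O5-C2 at 1.44 Å at the product end of the path and O5-C2 at 2.07 Å at the saddle. The forecast of 2.02 Å for O5-C2 came out 0.05 Å too short. The potential imitates ωB97M-V with def2-TZVPD.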